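Student: Where on its path does this reaction have its transition state, and how high is it?

Tutor: Let us begin with the drawing and read off what sits where. The diazo compound `C[CH:3]=[N+:6]=[N-:9]` has a chain of three atoms: C3, N6 and N9. C3 carries a methyl group and one hydrogen, N6 carries the formal plus charge, and N9, at the open end of the chain, carries the formal minus charge. The alkene `C/[CH:8]=[CH:2]/C(OC)OC` has its double bond between C2 and C8. C8 carries a methyl group and one hydrogen. C2 carries one hydrogen and a carbon that holds two methoxy groups.

Written out with labels, the step is `C[CH:3]=[N+:6]=[N-:9].COC(OC)/[CH:2]=[CH:8]/C>>COC(OC)[C@@H:2]1[C@@H:3](C)[N:6]=[N:9][C@H:8]1C`. As drawn, from left to right, this step is a 1,3-dipolar cycloaddition of a diazo compound to an alkene.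

Now read the two sides against each other. Two bonds form, C3-C2 and N9-C8. C2-C8 drops to a single bond, and C3-N6 drops to a single bond as well. The product `COC(OC)[C@H:2]1[C@H:8](C)[N:9]=[N:6][C@@H:3]1C` holds a five-membered ring. Going round it, one meets C2, C3, N6, N9 and C8. C3 and C8 still carry their methyl groups, and C2 still carries the carbon with the two methoxy groups.

We need two conventions for the walk along the path. For what comes now, energies are given in electronic energy at B3LYP-D3(BJ)/def2-SVP in the gas phase and a barrier is counted from the complex of the two partners, unless something else is named. Likewise, the bond orders are of Wiberg's kind, in the IAO basis and the charges are IAO charges.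

Keep your eye on the pairs C3 with C2 and N9 with C8, where the new bonds close. How far apart do they stand near the start? In the calculation, the point at 2% of the stretch of the path in which the bonds change has an electronic energy at B3LYP-D3(BJ)/def2-SVP in the gas phase of 7.2 kcal/mol above the complex of the two partners, with 2.66 Å for C3-C2 (bond order 0.06), 2.66 Å for N9-C8 (0.05).

Now to your own question. Where does the transition state lie? The transition state lies at 38% of the stretch of the path in which the bonds change. And how high does it stand? The step meets a 14.9 kcal/mol barrier above the complex of the two partners, in electronic energy at B3LYP-D3(BJ)/def2-SVP in the gas phase. Beside that stands a 16.9 kcal/mol barrier above the complex of the two partners, in electronic energy at ωB97M-V/def2-TZVP//B3LYP-D3(BJ)/def2-SVP in the gas phase.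

How far have the bond changes come there? Judged by how far the bond changes have come at the transition state, 31% on average (under 40% early, over 60% late), the transition state is early; the per cent of the stretch says where it lies on the way, which is another measure. The path runs in one stage.

Where do C3-C2 and N9-C8 stand further on? In the computed path, the point at 74% of the stretch of the path in which the bonds change has an electronic energy at B3LYP-D3(BJ)/def2-SVP in the gas phase of 3.9 kcal/mol below the complex of the two partners, with 1.80 Å for C3-C2 (bond order 0.82), 1.95 Å for N9-C8 (0.70). The path goes on beyond the point at 74% of that stretch: the energy there is still 28.6 kcal/mol above the minimum at the product end of the path. The step as a whole has a -32.5 kcal/mol reaction energy between the minima at the two ends of the path, in electronic energy at B3LYP-D3(BJ)/def2-SVP in the gas phase. With the geometries unchanged, a better level, ωB97M-V/def2-TZVP, gives this step a reaction energy of -40.2 kcal/mol.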